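Two groups sit next to the atoms that react on the left of this drawing, an ethylenedioxy group on boron and a cyclopropyl group on the aldehyde carbon: `C1CO[B:9]([CH2:5][CH:1]=[CH2:6])O1.C1CC1[CH:7]=[O:4]>>C1CO[B:9]([O:4][C@@H:7](C2CC2)[CH2:6][CH:1]=[CH2:5])O1`.

The step drawn here, read from left to right, is an allylboration of an aldehyde.

The boron partner is an allyl boronate, an ester of ethylene glycol, and its boron atom B9 belongs to a five-membered ring with two oxygens. In its allyl chain, C5 is the methylene carbon bonded to B9, C1 is the middle carbon, and C6 is the terminal methylene carbon, joined to C1 by the double bond. The other partner is cyclopropanecarbaldehyde: C7 is the carbonyl carbon that bears the three-membered ring, and O4 is its oxygen. The right side holds one molecule, a borate ester of a homoallylic alcohol. Two new bonds join the partners there: C6-C7 forms between the terminal carbon of the allyl chain and the carbonyl carbon, and B9-O4 forms between boron and the carbonyl oxygen. C5-B9 breaks, which takes the allyl chain off boron. Inside the chain, C1-C5 rises to a double bond and C6-C1 drops to a single bond, which places the alkene at the end of the new side chain, with C5 as its terminal carbon. O4-C7 drops to a single bond. C7 is a stereocentre in the product, drawn with one configuration.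

The two reaction energies told here are taken between the separate, relaxed molecules of the two sides, as the product side's energy less the reactant side's; a single level serves throughout, B3LYP-D3(BJ)/def2-SVP in the gas phase, for geometries and harmonic frequencies too; throughout this class two molecules become one. This step's reaction energy is -40.3 kcal/mol in electronic energy and -36.4 kcal/mol with zero-point energy: a correction of +3.9 kcal/mol. Zero-point energy is what vibrations hold even at absolute zero; where two molecules join, part of their translation and rotation turns into new vibrations, which add to the product side's zero-point energy. Taking every class together, over 22,029 computed steps in which two molecules become one, none larger than 28 non-hydrogen atoms, the corrections have their median at +4.5 kcal/mol; +3.4 kcal/mol to +5.6 kcal/mol holds four in five; without a class to go by, the estimate is the electronic reaction energy plus 4.5 kcal/mol, give or take 1.1 kcal/mol. That count is mostly of cycloadditions, though, and a whole class of any kind can lie outside its margin. The 98 steps counted for this class have their median correction at +4.0 kcal/mol, and four in five of the corrections lie between +3.3 kcal/mol and +4.6 kcal/mol; the step told here stands inside that range. Knowing the class sharpens the estimate: add 4.0 kcal/mol to the electronic reaction energy of a further step to reach the one with zero-point energy, margin 0.7 kcal/mol, that range's farthest reach from its median; neither margin says how accurate a reaction energy is at this level: each measures the spread of the correction. This step by the coarser rule: -35.8 kcal/mol, against -36.4 kcal/mol from the calculation, a gap of 0.6 kcal/mol, inside that rule's margin of 1.1 kcal/mol. The class's rule on this step: -40.3 kcal/mol plus 4.0 kcal/mol gives -36.3 kcal/mol, 0.1 kcal/mol from the computed -36.4 kcal/mol, inside the class's margin of 0.7 kcal/mol; of the two the class's rule lands nearer.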